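The bonds to be made and broken stand in the drawn step: `CN(C)/[CH:10]=[CH:9]/C#N.C[C:3](=[O:8])[O:2][OH:6]>>CN(C)[C@@H:10]1[C@@H:9](C#N)[O:6]1.C[C:3]([OH:8])=[O:2]`. The step drawn here, read from left to right, is an epoxidation of an alkene by a peracid (the Prilezhaev reaction). Three bonds are new on the product side: C10-O6, C9-O6 and H6-O8. Two are gone: O6-H6 and O6-O2. The alkene `CN(C)/[CH:10]=[CH:9]/C#N` has C10 and C9 as its doubly bonded carbons; C10 carries a dimethylamino group and one hydrogen, and C9 carries a cyano group and one hydrogen. The peracid `C[C:3](=[O:8])[O:2][OH:6]` is peracetic acid, in which C3 bears a methyl group, a double bond to O8 and a single bond to O2, and the chain runs on from O2 through O6 to H6. O6 passes from O2 to the alkene carbons, and C10-C9 drops to a single bond. The product `CN(C)[C@H]1O[C@@H]1C#N` is an epoxide, with a three-membered ring of two carbons and one oxygen. Both ring carbons are stereocentres as drawn. The other product, `C[C:3](=[O:2])[OH:8]`, is acetic acid: C3-O8 drops to a single bond, O2-C3 rises to a double bond, and the carbonyl oxygen of the peracid is now the hydroxyl oxygen of the acid. The two levels differ in how the energy is computed, not in the structures: the geometries are those of B3LYP-D3(BJ)/def2-SVP; reaction energies are differences between the separate, relaxed molecules of the two sides; the energies are electronic, in the gas phase. From B3LYP-D3(BJ)/def2-SVP to ωB97M-V/def2-TZVP this step's reaction energy goes from -34.5 kcal/mol to -39.0 kcal/mol: the reaction energy shifts by -4.5 kcal/mol. For this class (503 counted steps), the same change of level shifts the reaction energy by -2.0 kcal/mol in the median, by -2.8 kcal/mol to -1.4 kcal/mol in eight of ten; this step, one of those counted, lies under that span. Given a further step of the class, its reaction energy at B3LYP-D3(BJ)/def2-SVP less 2.0 kcal/mol stands for the one at ωB97M-V/def2-TZVP; 0.8 kcal/mol is the margin (how far that span reaches from its median); that margin is on the change of level alone. Applied to this step, the rule turns -34.5 kcal/mol into -36.5 kcal/mol (less 2.0 kcal/mol); at ωB97M-V/def2-TZVP the calculation gives -39.0 kcal/mol, a gap of 2.5 kcal/mol, outside the margin.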